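The four-membered ring of `C[C:6]1=[CH:9][C:5](=O)[C@@H:3]1C1CCC1` holds four carbons, each with its own substituents. C6 carries a methyl group and is joined by the ring double bond to C9, which carries one hydrogen. C5 is the carbonyl carbon. C3, a stereocentre as drawn, carries one hydrogen and a cyclobutyl group, and it is bonded to both C5 and C6. The reaction as drawn is `C[C:6]1=[CH:9][C:5](=O)[C@@H:3]1C1CCC1>>C/[C:6]([CH:9]=[C:5]=O)=[CH:3]\C1CCC1`.

The step drawn here, read from left to right, is an electrocyclic ring opening of a cyclobutenone to a vinylketene.

Reading across the arrow, C5-C3 breaks and the ring of C3, C5, C6 and C9 opens. C5-C9 rises to a double bond, which leaves C5 between C9 and the oxygen as the central carbon of the ketene. C6-C3 rises to a double bond, drawn with a defined geometry, and C9-C6 drops to a single bond. The methyl group stays on C6 and the cyclobutyl group stays on C3. No bond of the cyclobutyl ring changes.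

Three questions remain open. How high is the saddle point between the two sides? On which side of zero does the reaction energy lie? How far do these numbers differ from one level to another?

The saddle point and the minima on both sides were optimised at B3LYP-D3(BJ)/def2-SVP, and every other level named here is a single point on those structures. The level is B3LYP-D3(BJ)/def2-SVP in the gas phase and the energies are given in electronic energy, unless something else is named; a barrier is counted from the reactant at its lowest located minimum. The calculation assigns the step a barrier of 26.3 kcal/mol in electronic energy above the reactant at its lowest located minimum at B3LYP-D3(BJ)/def2-SVP in the gas phase. Between the two sides it finds a reaction energy in electronic energy between the separate, relaxed molecules of the two sides at B3LYP-D3(BJ)/def2-SVP in the gas phase that comes to -0.4 kcal/mol.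

The second level, B3LYP-D3(BJ)/6-31G(d), keeps the functional of the geometry's own level and takes another basis set. Single points on those geometries yield a barrier of 26.7 kcal/mol in electronic energy above the reactant at its lowest located minimum at B3LYP-D3(BJ)/6-31G(d)//B3LYP-D3(BJ)/def2-SVP in the gas phase. For the two sides, the same single points yield a reaction energy in electronic energy between the separate, relaxed molecules of the two sides at B3LYP-D3(BJ)/6-31G(d)//B3LYP-D3(BJ)/def2-SVP in the gas phase that comes to 0.7 kcal/mol. Set against B3LYP-D3(BJ)/def2-SVP, B3LYP-D3(BJ)/6-31G(d)//B3LYP-D3(BJ)/def2-SVP moves the barrier, counted from the reactant at its lowest located minimum, by 0.4 kcal/mol, which counts as about the same, both in electronic energy in the gas phase.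

The third level, PBE0-D3(BJ)/def2-SVP, pairs another functional with the basis set of the geometry's own level. For the saddle point, the calculation now arrives at a barrier of 29.0 kcal/mol in electronic energy above the reactant at its lowest located minimum at PBE0-D3(BJ)/def2-SVP//B3LYP-D3(BJ)/def2-SVP in the gas phase. The two sides are separated by a reaction energy in electronic energy between the separate, relaxed molecules of the two sides at PBE0-D3(BJ)/def2-SVP//B3LYP-D3(BJ)/def2-SVP in the gas phase that comes to 4.4 kcal/mol. Set against B3LYP-D3(BJ)/def2-SVP, PBE0-D3(BJ)/def2-SVP//B3LYP-D3(BJ)/def2-SVP raises the barrier, counted from the reactant at its lowest located minimum, by 2.7 kcal/mol, both in electronic energy in the gas phase.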